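The starting molecule is an open-chain carboxylic acid whose methylene group links the acid carbon to a tetrasubstituted alkene; the product is a cyclopropane that bears the acid group and a methyl group on one ring carbon and two methyl groups on another. The labelled reaction is `C[C:4](C)=[C:7](C)[CH2:9][C:1](=O)O>>C[C:4]1(C)[C@:7](C)([C:1](=O)O)[CH2:9]1`. C9-C4 forms, C1-C7 forms and C9-C1 breaks.

Bond by bond, the Wiberg order (IAO basis, at B3LYP-D3(BJ)/def2-SVP) at the reactant end of the path, then at the transition state, then at the product end: C9-C4 0.00, 0.37, 0.98; C1-C7 0.02, 0.72, 0.98; C9-C1 0.96, 0.82, 0.01; C7-C4 1.82, 1.31, 0.88. C1-C7 joins the carboxyl carbon to the alkene carbon next to the methylene group, and C9-C1 is the bond that holds the methylene group to the carboxyl carbon in the open chain: of the bonds that form or break, C1-C7, which forms, has come furthest at the transition state, 73% of its change in bond order, and C9-C1, which breaks, least, 15%. The synchronicity at the transition state is 0.63: it is counted only over the bonds that form or break (C9-C4, C1-C7 and C9-C1), not over those that only change their order, and 1 would mean that all of them have gone through the same share of their change in bond order. C1-C7 and C9-C4 make up 37% and 35% of the stretching of the three forming and breaking bonds in the transition state's imaginary mode (487i cm-1): the largest shares.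

In e, and once more in the order reactant end of the path, transition state, product end, the labelled atoms bear these IAO charges, at B3LYP-D3(BJ)/def2-SVP: C9 -0.29, -0.24, -0.26; C1 0.53, 0.47, 0.52; C7 -0.01, -0.02, -0.04; C4 0.02, 0.19, 0.06. C4 is the alkene carbon that carries two methyl groups, and in the product it is the dimethyl-substituted corner of the three-membered ring, bonded there to the methylene carbon; at the transition state C4 is more positive than at the reactant end of the path, by 0.17 e, and than at the product end, by 0.13 e. The Wiberg orders of an atom's own changing bonds, summed at the reactant end of the path, then at the transition state, then at the product end: C4 (C9-C4 and C7-C4): 1.82, 1.68, 1.86, with its lowest value at the transition state. Of every 100 labelled carbon and hydrogen atoms, in the steps computed for this set as this one was, that have two or more changing bonds and are more positive at the transition state than at either end of the path, the sum of these bonds' orders is lowest at the transition state, by 0.10 or more against both ends, in 84, neither lowest nor highest by that much in 15, and highest in 1; C4 is one of the 84 with the lowest sum at the transition state. With the four reacting atoms C9, C1, C7 and C4 arranged as a ring at the transition state, the migration of the carboxyl group and the closure of the cyclopropane have, by the calculation, a barrier in electronic energy above the minimum at the reactant end of the path at ωB97M-V/def2-TZVP//B3LYP-D3(BJ)/def2-SVP in the gas phase that comes to 83.8 kcal/mol.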